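`C=[CH:7][N:6](C)O.N[CH:8]=[O:4]`

Begin with the ring of four atoms in which the bonds change at the saddle point: N6, C7, O4 and C8. They belong to this reaction: `C=[CH:7][N:6](C)O.N[CH:8]=[O:4]>>C=[CH:7][O:4][C@H:8](N)[N:6](C)O`. Sorted by what happens to the bonds, this step stands with steps that start from two molecules, from a public data set, recomputed at one level, in which likewise a carbon-nitrogen bond forms, a carbon-oxygen bond forms, a carbon-nitrogen bond breaks and a carbon-oxygen double bond becomes a single bond. Of a structure only the changing bonds, and which of them have an atom in common, decide on membership; 10 non-hydrogen atoms is the largest member's size.

What are you looking at on the left? The molecule with N6 is a hydroxylamine: N6 carries a hydroxyl group, a methyl group and a vinyl group, and it holds that vinyl group through C7, which bears one hydrogen and a double bond to a methylene end. The second molecule is formamide, where C8 bears one hydrogen and an amino group and is double-bonded to O4. Which bond is lost? N6-C7 breaks, and with that the vinyl group parts from N6. Which bonds are new? You can read two of them off the right-hand side: N6-C8 forms, joining the nitrogen of the hydroxylamine to the carbonyl carbon of formamide, and C7-O4 forms, joining the vinyl group to the oxygen of formamide. And the carbonyl? C8-O4 drops to a single bond. What do you find in the product? C8 is now a stereocentre, drawn with one configuration, and carries hydrogen, the amino group, O4 and N6. O4 bears C8 and the vinyl group, and N6 bears C8, the methyl group and the hydroxyl group.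

The two barriers told here count from the separated molecules; in this class two molecules meet at the saddle point; all at B3LYP-D3(BJ)/def2-SVP, geometries and harmonic frequencies too, as ideal gases at 298.15 K and 1 atm each. From electronic to Gibbs free energy a barrier adds three changes: zero-point energy, thermal enthalpy, and entropy times minus the temperature. This step's barrier goes from 50.8 kcal/mol in electronic energy to 65.9 kcal/mol in free energy: by +15.1 kcal/mol. At the saddle point the two partners travel and tumble as one body; the free motion that is lost shows in the entropy term, +14.7 kcal/mol by itself. 120 of this class's steps give a median correction of +14.0 kcal/mol; their middle four fifths span +11.8 kcal/mol to +15.4 kcal/mol; the step told here lies inside that range. The rule to carry over: electronic barrier plus 14.0 kcal/mol gives the barrier in free energy, within 2.2 kcal/mol for at least four in five counted steps. Here: 64.8 kcal/mol by the sum, 65.9 kcal/mol by the calculation: 1.1 kcal/mol apart, inside the margin.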